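Exam question: for the reaction `CC(=O)[C:3]#[N+:5][N-:4]C.C[C@@H](C(F)(F)F)[CH:9]=[O:7]>>CC(=O)[C:3]1=[N:5][N:4](C)[C@@H:9]([C@@H](C)C(F)(F)F)[O:7]1`, trace the path from the reactant end to the product end, and say where the transition state lies and how high the barrier is.

Two bonds have to be made, C3-O7 and N4-C9, and the drawing marks no bond as lost outright. C3-N5 is drawn triple on the left and double on the right. O7-C9 drops to a single bond. In the left-hand molecule the chain runs C3, N5, N4: C3 carries the acetyl group, N5 bears a formal positive charge, and N4 bears a formal negative charge and a methyl group. In the right-hand molecule C9 is the carbonyl carbon, doubly bonded to O7. It carries one hydrogen and is joined to a carbon that bears a methyl group and a trifluoromethyl group. The two ends of the chain meet the two ends of the carbonyl group, so C3 goes to O7 and N4 goes to C9. The product holds a five-membered ring and is drawn with no formal charges. Going round it, C3 is bonded to N5, N5 to N4, N4 to C9, C9 to O7, and O7 back to C3. The acetyl group stays on C3 and the methyl group stays on N4.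

The step drawn here, read from left to right, is a 1,3-dipolar cycloaddition of a nitrile imine to a carbonyl group.

Three things remain to be settled by the calculation: the place of the transition state on the path, the height of the barrier, and how far the bond changes have come at the transition state. As to conventions, unless something else is named, an energy here is an electronic energy at B3LYP-D3(BJ)/def2-SVP in the gas phase, and a barrier is counted from the complex of the two partners; the bond orders are of Wiberg's kind, in the IAO basis.

Where does the transition state lie? The transition state comes at 48% of the stretch of the path in which the bonds change. Take the pairs C3-O7 and N4-C9 next: 48% into the stretch of the path in which the bonds change, the electronic energy at B3LYP-D3(BJ)/def2-SVP in the gas phase stands at 8.9 kcal/mol above the complex of the two partners; C3-O7 is 2.11 Å long (bond order 0.23), N4-C9 is 2.10 Å long (0.34).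

How high is the barrier? The calculation gives a barrier of 8.9 kcal/mol in electronic energy above the complex of the two partners at B3LYP-D3(BJ)/def2-SVP in the gas phase, beside a barrier of 10.1 kcal/mol in electronic energy above the complex of the two partners at ωB97M-V/def2-TZVP//B3LYP-D3(BJ)/def2-SVP in the gas phase.

How far have the bond changes come at the transition state? Judged by how far the bond changes have come at the transition state, 28% on average (under 40% early, over 60% late), the transition state is early; the per cent of the stretch says where it lies on the way, which is another measure. Along the path the bonds change in one stage.

Turn again to C3-O7 and N4-C9: 97% into the stretch of the path in which the bonds change, the electronic energy at B3LYP-D3(BJ)/def2-SVP in the gas phase stands at 27.8 kcal/mol below the complex of the two partners; C3-O7 is 1.47 Å long (bond order 0.93), N4-C9 is 1.57 Å long (0.91). At 97% of that stretch the path is not yet at its end: the energy there lies 10.8 kcal/mol above the minimum at the product end of the path. The step has a -38.6 kcal/mol reaction energy in electronic energy between the minima at the two ends of the path at B3LYP-D3(BJ)/def2-SVP in the gas phase.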